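`CC/[CH:6]=[CH:9]/[CH2:2][B:8](CC)CC`

Start with what sits where on the left-hand structure. B8 carries two ethyl groups and is joined to the methylene carbon C2. C2 is joined to C9, and C9 is double-bonded to C6, which has an ethyl group of its own. The step as drawn is `CC/[CH:6]=[CH:9]/[CH2:2][B:8](CC)CC>>CC[C@H:6]([CH:9]=[CH2:2])[B:8](CC)CC`. On the right-hand side B8 sits on C6, right beside that ethyl group, while C9 and C2 make up a terminal double bond. So B8-C6 forms and B8-C2 breaks, C9-C6 drops to a single bond and C2-C9 rises to a double bond.

As drawn, from left to right, this step is a 1,3-borotropic shift of an allylboron compound.

From the structures one would expect the empty orbital on boron to make this shift easy. The forecaster pictured B8 leaning across to C6 in a compact cyclic arrangement. The forecaster reasoned that no charges would need to separate and that no intermediate would be required, so the path should run in one stage. The forecaster expected the bond forming at boron and the bond breaking at boron to advance together. It also expected boron to stand roughly between C2 and C6 at the saddle, which would make the transition state close to central. The forecaster argued that the internal double bond of the starting material would make the forward direction mildly uphill. The vacant orbital should still keep the barrier below those of carbon groups shifting in the same way.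

Now to the path itself. Unless something else is named, an energy here is an electronic energy at B3LYP-D3(BJ)/def2-SVP in the gas phase, and a barrier is counted from the minimum at the reactant end of the path. Bond orders are Wiberg bond orders in the IAO basis. Take B8 and its two carbons, C2 and C6, in the calculation: 25% into the stretch of the path in which the bonds change, the electronic energy at B3LYP-D3(BJ)/def2-SVP in the gas phase stands at 6.3 kcal/mol above the minimum at the reactant end of the path; B8-C6 is 2.45 Å long (bond order 0.19), B8-C2 is 1.60 Å long (0.91).

Where does the transition state lie? The transition state comes at 65% of the stretch of the path in which the bonds change.

How high is the top of the path? The calculation gives a 10.5 kcal/mol barrier in electronic energy above the minimum at the reactant end of the path at ωB97M-V/def2-TZVP//B3LYP-D3(BJ)/def2-SVP in the gas phase. Beside it stands a 13.2 kcal/mol barrier in electronic energy above the minimum at the reactant end of the path at B3LYP-D3(BJ)/def2-SVP in the gas phase. The blind forecast of 14.0 kcal/mol for the barrier in electronic energy above the minimum at the reactant end of the path at B3LYP-D3(BJ)/def2-SVP in the gas phase came out 0.8 kcal/mol too high, which counts as a hit. On the place of the saddle, the blind forecast that the transition state would be central holds: the two forming and breaking bonds have made 57% of their change in bond order at the transition state, on average: by that measure (under 40% early, over 60% late) it is central; where it lies on the way, in per cent of the stretch, is another measure. The blind forecast that the path would run in one stage holds: the path runs in one stage.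

Do the two bonds at B8 change together, or one after the other? The forecast that the two bonds would change together along the path has the numbers leaning against it: they put B8-C6 ahead, though not by enough on every measure for a firm call. B8-C6 reaches half of its change at 56% of the stretch of the path in which the bonds change, and B8-C2 reaches half of its change at 66% of that stretch.

Then look again at B8 with C6 and C2: 98% into the stretch of the path in which the bonds change, the electronic energy at B3LYP-D3(BJ)/def2-SVP in the gas phase stands at 5.8 kcal/mol above the minimum at the reactant end of the path; B8-C6 is 1.59 Å long (bond order 0.92), B8-C2 is 2.62 Å long (0.14).

At 98% of that stretch the path is not yet at its end: the energy there lies 3.1 kcal/mol above the minimum at the product end of the path. The step comes to a 2.7 kcal/mol reaction energy in electronic energy between the minima at the two ends of the path at B3LYP-D3(BJ)/def2-SVP in the gas phase.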